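The bonds to be made in `[CH:6]#[N+:7][CH2-:3].CS[C:1](C)=[CH2:8]>>CS[C@@:1]1(C)[CH2:3][N:7]=[CH:6][CH2:8]1` are C6-C8 and C3-C1, and the C8-C1 double bond drops to a single bond. The step drawn here, read from left to right, is a 1,3-dipolar cycloaddition of a nitrile ylide to an alkene. The ylide `[CH:6]#[N+:7][CH2-:3]` is a chain of three heavy atoms: C6 bears one hydrogen and is triple-bonded to N7, which carries the formal positive charge, and C3 is a methylene end with the formal negative charge. The alkene `[CH2:8]=[C:1](C)SC` has a methylene end, C8, and a carbon, C1, that bears a methyl group and a methylthio group. The product `CS[C@:1]1(C)[CH2:8][CH:6]=[N:7][CH2:3]1` carries no formal charges and has a five-membered ring of C1, C3, N7, C6 and C8, with a carbon-nitrogen double bond in place of the triple bond; C1 is now a stereocentre that bears C3, C8 and its two groups. Electronic energies in the gas phase, barriers from the separated molecules; both levels on geometries from B3LYP-D3(BJ)/def2-SVP. This step's barrier reads 12.1 kcal/mol at B3LYP/def2-SVP and 5.2 kcal/mol at B3LYP-D3(BJ)/def2-SVP, a move by -6.9 kcal/mol. Its class, 105 steps computed alike, has a median of -7.1 kcal/mol for that change, with eight of ten from -8.1 kcal/mol to -6.3 kcal/mol: this step lies inside that span. Take the barrier at B3LYP/def2-SVP of a next step computed alike and add the median of its class; the barrier at B3LYP-D3(BJ)/def2-SVP should lie within 1.0 kcal/mol of that: the sum lay that near in eight of ten or more of the steps counted. On this step itself the barrier at B3LYP/def2-SVP lies 6.9 kcal/mol from the one at B3LYP-D3(BJ)/def2-SVP; the median added brings it to 5.0 kcal/mol, 0.2 kcal/mol away: within the allowance. This step belongs to the 105 steps counted.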